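In `CO/[CH:8]=[CH:7]/COC/[CH:6]=[CH:9]/[CH:3]=[CH2:4]>>CO[C@H:8]1[CH2:4][CH:3]=[CH:9][C@@H:6]2COC[C@@H:7]21`, the open-chain reactant carries a methoxy group on one reacting carbon, and a short chain with an ether oxygen links two further reacting carbons. The step drawn here, read from left to right, is an intramolecular Diels-Alder reaction.

The reactant holds three carbon-carbon double bonds. Two of them, C9-C6 and C4-C3, are conjugated through a single bond between C9 and C3, and these four carbons make up the diene. C4 is a methylene end with two hydrogens and no substituent. C3 and C9 each carry one hydrogen. C6, the far end of the diene, carries one hydrogen and a methylene of the tether. The third double bond, C8-C7, is the dienophile, an enol ether. C8 bears the methoxy group and one hydrogen, and C7 bears one hydrogen and the second methylene of the tether. The tether is three atoms long: methylene, ether oxygen, methylene.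

C4-C8 forms between the methylene end of the diene and the methoxy-bearing carbon. C6-C7 forms between the two carbons that carry the tether. C8-C7 drops to a single bond; C4-C3 drops to a single bond; C9-C6 drops to a single bond; C3-C9 rises to a double bond.

The product is bicyclic. A new six-membered carbocycle of C4, C3, C9, C6, C7 and C8 meets a new five-membered ring, which holds C6, C7, the two methylenes and the ether oxygen. C8 now bears the methoxy group, one hydrogen, C4 and C7, and C4 is a ring methylene. C3 and C9 carry the double bond of the product, and C6 and C7 are the two ring-fusion carbons, each with one hydrogen.

B3LYP-D3(BJ)/def2-SVP, gas phase, for energies, geometries and harmonic frequencies alike; in this class one molecule passes through the saddle point, and both barriers count from the reactant at its lowest located minimum. Zero-point energy is what a molecule's vibrations keep at absolute zero; a barrier takes in its change from starting point to saddle point. 27.7 kcal/mol in electronic energy, 28.3 kcal/mol with zero-point energy: a correction of +0.6 kcal/mol. Over 338 counted reactions of the class: a median of +0.8 kcal/mol, +0.4 kcal/mol to +1.1 kcal/mol for four in five. Adding 0.8 kcal/mol to the electronic barrier of each of these reactions gave the one with zero-point energy to within 0.4 kcal/mol in at least four cases in five: the margin to keep. This reaction's own sum, 28.5 kcal/mol, misses the computed 28.3 kcal/mol by 0.2 kcal/mol: inside the margin.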